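Bonds to make and break, read off the reaction as drawn: `c1ccc(C/[CH:9]=[S+:8]/[O-:7])cc1.FC(F)(F)[C:4]#[C:2]C(F)(F)F>>FC(F)(F)[C:4]1=[C:2](C(F)(F)F)[O:7][S:8][C@H:9]1Cc1ccccc1`. Two new bonds have to form, C9-C4 and O7-C2. Nothing has to break outright. C9-S8 drops to a single bond, and C4-C2 drops to a double bond. O7-S8 is drawn single on both sides. On the left, S8 carries the formal plus and O7 the formal minus, C9 holds one hydrogen and a benzyl group, and C4 and C2 each hold a trifluoromethyl group. On the right the formal charges are gone, and O7, S8, C9, C4 and C2 make up a ring of five atoms. The step drawn here, read from left to right, is a 1,3-dipolar cycloaddition of a sulfine (a thiocarbonyl oxide) to an alkyne.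

The saddle point and the minima on both sides were optimised at B3LYP-D3(BJ)/def2-SVP, in the gas phase. Every other level here is a single point on those geometries. At the saddle point the reacting atoms form a ring of five atoms.

Open questions for later me: how high is the barrier at the geometry's own level? What does each of the other levels do to that number? And what energy lies between the two sides of the step?

Unless something else is named, an energy here is an electronic energy at B3LYP-D3(BJ)/def2-SVP in the gas phase, and a barrier is counted from the separated molecules.

Shifts go down ahead of the barriers themselves. Taking the basis set on its own, in electronic energy in the gas phase, the change from B3LYP-D3(BJ)/def2-SVP to B3LYP-D3(BJ)/6-31G(d)//B3LYP-D3(BJ)/def2-SVP moves the barrier, counted from the separated molecules, by 0.5 kcal/mol, which counts as about the same. Now a change of functional on the original basis set: in electronic energy in the gas phase, the change from B3LYP-D3(BJ)/def2-SVP to PBE0-D3(BJ)/def2-SVP//B3LYP-D3(BJ)/def2-SVP moves the barrier, counted from the separated molecules, by 0.2 kcal/mol, which counts as about the same. The level that differs in both functional and basis set comes next: in electronic energy in the gas phase, the change from B3LYP-D3(BJ)/def2-SVP to ωB97M-V/def2-TZVP//B3LYP-D3(BJ)/def2-SVP raises the barrier, counted from the separated molecules, by 10.2 kcal/mol.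

Now the barriers, in that same order of levels, with the geometry's own level at the head. The calculation gives the step a barrier in electronic energy above the separated molecules at B3LYP-D3(BJ)/def2-SVP in the gas phase that comes to 2.1 kcal/mol. The single point on the other basis set returns a barrier in electronic energy above the separated molecules at B3LYP-D3(BJ)/6-31G(d)//B3LYP-D3(BJ)/def2-SVP in the gas phase that comes to 2.6 kcal/mol. The next single point has a barrier in electronic energy above the separated molecules at PBE0-D3(BJ)/def2-SVP//B3LYP-D3(BJ)/def2-SVP in the gas phase that comes to 1.9 kcal/mol, and alongside it stands a barrier in electronic energy above the complex of the two partners at PBE0-D3(BJ)/def2-SVP//B3LYP-D3(BJ)/def2-SVP in the gas phase that comes to 9.7 kcal/mol. Keep basis-set superposition in mind: with a double-zeta basis, partners that sit close use each other's basis functions, so the complex and the saddle point both come out a few kcal/mol too low relative to the separated molecules. One level remains in this list. Its single point comes out with a barrier in electronic energy above the separated molecules at ωB97M-V/def2-TZVP//B3LYP-D3(BJ)/def2-SVP in the gas phase that comes to 12.3 kcal/mol.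

Now the reaction energies, again level by level. Between the two sides of the step the calculation has a reaction energy of -73.9 kcal/mol in electronic energy between the separate, relaxed molecules of the two sides at B3LYP-D3(BJ)/def2-SVP in the gas phase. The single point on the other basis set carries a reaction energy of -72.0 kcal/mol in electronic energy between the separate, relaxed molecules of the two sides at B3LYP-D3(BJ)/6-31G(d)//B3LYP-D3(BJ)/def2-SVP in the gas phase. The two remaining single points carry a reaction energy of -80.7 kcal/mol in electronic energy between the separate, relaxed molecules of the two sides at PBE0-D3(BJ)/def2-SVP//B3LYP-D3(BJ)/def2-SVP in the gas phase and a reaction energy of -61.1 kcal/mol in electronic energy between the separate, relaxed molecules of the two sides at ωB97M-V/def2-TZVP//B3LYP-D3(BJ)/def2-SVP in the gas phase.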